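Here is the step as drawn: `COC(=O)C[C:6]#[N+:5][N-:7]/[C:2](C)=[N:1]/C1CC1>>COC(=O)C[c:6]1[n:5][n:7][c:2](C)[n:1]1C1CC1`. C6 carries a methylene, and that methylene carries the methyl ester group. C2 carries a methyl group, and N1 carries a cyclopropyl ring. N5 and N7 stand between C6 and C2 and hold the formal charges, plus on N5 and minus on N7. C6 is drawn triple-bonded to N5, and C2 is drawn double-bonded to N1. The product has lost both charges and carries a five-membered ring of three nitrogens and two carbons. The new bond in the drawing is C6-N1. As drawn, from left to right, this step is a ring closure of an N-imidoyl nitrile imine to a 4H-1,2,4-triazole.

For a chemist planning this step, two things are open. How high is the barrier to making C6-N1? And how far does that number differ from one level of theory to another? The saddle point and the minima on both sides were optimised at B3LYP-D3(BJ)/def2-SVP, and every other level here is a single point on those geometries.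

The setting, unless another is named: electronic energy, B3LYP-D3(BJ)/def2-SVP, the gas phase, with a barrier measured from the reactant at its lowest located minimum. Closing the ring meets a barrier that comes to 3.9 kcal/mol above the reactant at its lowest located minimum, in electronic energy at B3LYP-D3(BJ)/def2-SVP in the gas phase. The opening single point brings a barrier that comes to 3.6 kcal/mol above the reactant at its lowest located minimum, in electronic energy at B3LYP-D3(BJ)/def2-TZVP//B3LYP-D3(BJ)/def2-SVP in the gas phase. Next comes a barrier that comes to 3.5 kcal/mol above the reactant at its lowest located minimum, in electronic energy at PBE0-D3(BJ)/def2-TZVP//B3LYP-D3(BJ)/def2-SVP in the gas phase. The third single point brings a barrier that comes to 4.6 kcal/mol above the reactant at its lowest located minimum, in electronic energy at M06-2X/6-311+G(d,p)//B3LYP-D3(BJ)/def2-SVP in the gas phase. After that stands a barrier that comes to 3.7 kcal/mol above the reactant at its lowest located minimum, in electronic energy at ωB97X-D/def2-TZVP//B3LYP-D3(BJ)/def2-SVP in the gas phase. The row closes with a barrier that comes to 2.6 kcal/mol above the reactant at its lowest located minimum, in electronic energy at ωB97M-V/def2-TZVP//B3LYP-D3(BJ)/def2-SVP in the gas phase.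

Now the other end of the path, the product against the reactant. The calculation has a reaction energy of -57.9 kcal/mol between the reactant and the product, each at its lowest located minimum, in electronic energy at B3LYP-D3(BJ)/def2-SVP in the gas phase. The single points, in the order used for the barriers, start with a reaction energy of -57.3 kcal/mol between the reactant and the product, each at its lowest located minimum, in electronic energy at B3LYP-D3(BJ)/def2-TZVP//B3LYP-D3(BJ)/def2-SVP in the gas phase. Next comes a reaction energy of -64.1 kcal/mol between the reactant and the product, each at its lowest located minimum, in electronic energy at PBE0-D3(BJ)/def2-TZVP//B3LYP-D3(BJ)/def2-SVP in the gas phase. The third brings a reaction energy of -65.2 kcal/mol between the reactant and the product, each at its lowest located minimum, in electronic energy at M06-2X/6-311+G(d,p)//B3LYP-D3(BJ)/def2-SVP in the gas phase. After that stands a reaction energy of -65.7 kcal/mol between the reactant and the product, each at its lowest located minimum, in electronic energy at ωB97X-D/def2-TZVP//B3LYP-D3(BJ)/def2-SVP in the gas phase. The row closes with a reaction energy of -67.2 kcal/mol between the reactant and the product, each at its lowest located minimum, in electronic energy at ωB97M-V/def2-TZVP//B3LYP-D3(BJ)/def2-SVP in the gas phase.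

How far does each single point stand from the barrier at the level of the optimised geometries? Taking them in the same order, from B3LYP-D3(BJ)/def2-SVP to B3LYP-D3(BJ)/def2-TZVP//B3LYP-D3(BJ)/def2-SVP the barrier, counted from the reactant at its lowest located minimum, moves by 0.3 kcal/mol: the two values count as about the same; both barriers are in electronic energy in the gas phase. Next, from B3LYP-D3(BJ)/def2-SVP to PBE0-D3(BJ)/def2-TZVP//B3LYP-D3(BJ)/def2-SVP the barrier, counted from the reactant at its lowest located minimum, moves by 0.4 kcal/mol: the two values count as about the same; both barriers are in electronic energy in the gas phase. Then, from B3LYP-D3(BJ)/def2-SVP to M06-2X/6-311+G(d,p)//B3LYP-D3(BJ)/def2-SVP the barrier, counted from the reactant at its lowest located minimum, moves by 0.7 kcal/mol: the two values count as about the same; both barriers are in electronic energy in the gas phase. For the fourth single point, from B3LYP-D3(BJ)/def2-SVP to ωB97X-D/def2-TZVP//B3LYP-D3(BJ)/def2-SVP the barrier, counted from the reactant at its lowest located minimum, moves by 0.2 kcal/mol: the two values count as about the same; both barriers are in electronic energy in the gas phase. Finally, from B3LYP-D3(BJ)/def2-SVP to ωB97M-V/def2-TZVP//B3LYP-D3(BJ)/def2-SVP the barrier, counted from the reactant at its lowest located minimum, falls by 1.3 kcal/mol; both barriers are in electronic energy in the gas phase.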